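`C[C:8]1=[C:5](c2ccco2)[CH2:10][CH:9]=[CH:6][CH2:4]1`

Notes for later, reading the drawing before anything else. Both rings carry a methyl group on C8 and the varied group on C5: the 2-furyl member is `C[C:8]1=[C:5](c2ccco2)[CH2:10][CH:9]=[CH:6][CH2:4]1` and the trimethylsiloxy member is `C[Si](C)(C)O[C:5]1=[C:8](C)[CH2:4][CH:6]=[CH:9][CH2:10]1`. C5 is doubly bonded to C8 and singly bonded to C10. C8 is bonded to C4. The other drawn double bond joins C6 and C9, with C9 bonded to C10 and C6 bonded to C4. The two methylene carbons are C4, holding H4, and C10, holding H10, and they stand across the ring from each other. The varied group sits on neither of them: it is on the atom next to C10. The 2-furyl group joins C5 through a ring carbon, and the trimethylsiloxy group joins it through oxygen.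

The change as drawn for the first member, and the second does the same: `C[C:8]1=[C:5](c2ccco2)[CH2:10][CH:9]=[CH:6][CH2:4]1>>C[c:8]1[c:5](-c2ccco2)[cH:10][cH:9][cH:6][cH:4]1.[H][H]`. H10-H4 forms, while H10-C10 and C4-H4 break, and the ring ends up as a benzene ring.

The forecaster reasoned that both members would go through one and the same event. It reasoned that a group on a ring carbon keeping its hydrogen count could only modulate the barrier slightly. The forecaster expected the 2-furyl ring to stabilise the starting material and the developing ring about equally. It reasoned that the oxygen lone pair of the trimethylsiloxy group would push electron density into the ring pi system. The forecaster argued that this group transfer should benefit from a more electron-rich pi system. It concluded that the oxygen would loosen the hydrogen on C10 slightly more than the furyl ring would. The forecaster expected the trimethylsiloxy member to have the lower barrier and guessed a size for the gap.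

The level is ωB97M-V/def2-TZVP//B3LYP-D3(BJ)/def2-SVP in the gas phase and the energies are given in electronic energy, unless something else is named; a barrier is counted from the reactant at its lowest located minimum. The blind forecast that the trimethylsiloxy member would have the lower barrier does not hold: the barrier in electronic energy above the reactant at its lowest located minimum at ωB97M-V/def2-TZVP//B3LYP-D3(BJ)/def2-SVP in the gas phase for the 2-furyl member, 49.5 kcal/mol, is lower than that for the trimethylsiloxy member, 51.1 kcal/mol. On the size of the gap, the blind forecast of 1.5 kcal/mol for the gap by which the trimethylsiloxy member would lie below the other, both barriers taken in electronic energy above the reactant at its lowest located minimum at ωB97M-V/def2-TZVP//B3LYP-D3(BJ)/def2-SVP in the gas phase, came out 3.1 kcal/mol too large. Member against member, the barrier in electronic energy above the reactant at its lowest located minimum at ωB97M-V/def2-TZVP//B3LYP-D3(BJ)/def2-SVP in the gas phase of the trimethylsiloxy member lies 1.6 kcal/mol above that of the 2-furyl member.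

Now the transition states, one bond at a time. By bond order is meant the Wiberg bond order in the IAO basis, by charge the IAO charge, at B3LYP-D3(BJ)/def2-SVP. The bond to ask about is H10-C10, on the carbon beside C5, with C4-H4 as its partner across the ring. On the lengths, H10-C10 at the transition state of the 2-furyl member, 1.50 Å, and C4-H4, 1.51 Å, are about the same, and C4-H4 and H10-C10 are about equally far along at the transition state of the 2-furyl member. Over to the trimethylsiloxy member: H10-C10 at the transition state of the trimethylsiloxy member, 1.50 Å, and C4-H4, 1.50 Å, are about the same. For this member's progress, at the transition state of the trimethylsiloxy member, C4-H4 and H10-C10 are about equally far along. Setting the pair side by side, the two members are about the same in the H10-H4 distance, the H10-C10 distance, the C4-H4 distance, the charge on H10, the charge on C4 and the charge on H4, all at the transition state. On position along the path, the transition state is central in both members.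

What differs sits on the carbon beside the varied group: the charge on C10 at the transition state of the trimethylsiloxy member, -0.18 e, is more negative than that at the transition state of the 2-furyl member, -0.15 e.

Where the step ends: the reaction energy in electronic energy between the separate, relaxed molecules of the two sides at ωB97M-V/def2-TZVP//B3LYP-D3(BJ)/def2-SVP in the gas phase for the 2-furyl member, 1.5 kcal/mol, and that for the trimethylsiloxy member, 2.0 kcal/mol, are about the same.

Last pair to note down: the barrier in electronic energy above the reactant at its lowest located minimum at B3LYP-D3(BJ)/def2-SVP in the gas phase for the 2-furyl member, 45.9 kcal/mol, is lower than that for the trimethylsiloxy member, 47.5 kcal/mol.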